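The question is how high the barrier of the step `c1(nc(c(C2CCCCC2)c(n1)N)C)NC(=O)c1ccc(-[c:8]2[n:1][n:6][c:10](C)[n:7][n:11]2)cc1.[CH:9]1[C@@H]2CC[C@@H](C2)[CH:3]=1>>[N:7]1=[N:11][C@@:8]2([N:1]=[N:6][C@:10]1([C@@H:3]1[C@@H]3C[C@@H](CC3)[C@H:9]21)C)c1ccc(C(Nc2nc(c(C3CCCCC3)c(N)n2)C)=O)cc1` stands, and how long the two forming bonds are at the transition state.

On seeing the structures, the forecaster thought that the electron deficiency of the tetrazine ring would favour reaction. The forecaster had the structures, the changing bonds, the method and the questions, and no number. The reaction is a cycloaddition of an alkene to a tetrazine, as far as the bicycle that still holds nitrogen. In the substrate, C8 of the tetrazine ring carries an aryl group and C10 carries a methyl group. The norbornene brings the alkene carbons C3 and C9. Two bonds form, C8-C9 and C10-C3.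

The forecaster reasoned that the ring would have to pucker into a boat, and it thought that this would cost energy. The forecaster judged a ring with a methyl and an aryl group to be less reactive than an unsubstituted one. It argued that the aryl ring should withdraw a little electron density. It also expected that ring to lose some conjugation when C8 pyramidalized.

The forecaster reasoned that the two ends of the ring were inequivalent. It expected the two forming bonds to differ mildly in length. It thought C10 would be the easier carbon to reach because it carries only a small methyl group. It reasoned that attack at C10 would push electron density through the ring toward C8, and that the aryl group could stabilize that density. The forecaster argued that C8 would resist pyramidalization because of the conjugation of its aryl group. It therefore expected C10-C3 to be the shorter bond and C8-C9 the longer one.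

Both geometries and energies were produced by the neural network potential OrbMol v2. The potential aims to copy ωB97M-V/def2-TZVPD. Energies and geometries both include a correction from a small network taught on related steps at the potential's target DFT level. Gas-phase electronic energy is meant, counted from the partners' complex. The computation yields a barrier that comes to 14.9 kcal/mol. The blind guess of 14.0 kcal/mol for the barrier ended up 0.9 kcal/mol too low. The energy of the overall step comes out as an energy of reaction of -22.0 kcal/mol between the minima at either end. The start is one located arrangement of the partners, in one conformer, which need not be the lowest.

How far have the bonds changed at the saddle point? Wiberg bond orders and charges were computed with GFN2-xTB. The norbornene has C9-C3 as a double bond, and in the product it is a single bond. The saddle point has a bond order of 1.52 for C9-C3. In the product N1-C8, C8-N11, C10-N6 and C10-N7 are single bonds. On the C8 side the ring shows a bond order of 1.22 for N1-C8 at the saddle and a bond order of 1.26 for C8-N11. On the C10 side it shows a bond order of 1.22 for C10-N6 and a bond order of 1.25 for C10-N7. In the product N6-N1 and N11-N7 are double bonds. The nitrogen pairs show a bond order of 1.56 for N6-N1 at the transition state and a bond order of 1.51 for N11-N7. The new carbon-carbon bonds carry a bond order of 0.26 for C8-C9 and a bond order of 0.30 for C10-C3. As for the two molecules, the substrate has taken up electron density at the transition state, and the norbornene has given up electron density at the transition state.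

Now the lengths. The product has C8-C9 measuring 1.56 Å at the path's end and a C10-C3 distance of 1.55 Å at the product end of the path. On the aryl side the calculation places a C8-C9 distance of 2.20 Å in the transition state. The guess of 2.30 Å for C8-C9 turned out 0.10 Å too long. On the methyl side the computed structure shows a C10-C3 separation of 2.15 Å in the transition structure. The guess of 2.19 Å for C10-C3 came out 0.04 Å too long.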